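Which bonds does the step `C[c:1]1[n:9][n:5][n:2](-c2cc(F)cc(F)c2)[n:7]1>>C[C:1]#[N+:7][N-:2]c1cc(F)cc(F)c1.[N:9]#[N:5]` change, and what sits at its reacting atoms? In the reactant `C[c:1]1[n:9][n:5][n:2](-c2cc(F)cc(F)c2)[n:7]1`, a methyl group sits on C1 and a phenyl ring sits on N2, joined to it through one ring carbon. That phenyl ring carries two fluorine atoms, each meta to the carbon bonded to N2. The step drawn here, read from left to right, is a loss of dinitrogen from a 2-substituted tetrazole to a nitrile imine. The reactant's five-membered ring holds one carbon and four nitrogen atoms, and it carries no formal charge as drawn. Two of its bonds break: C1-N9 and N2-N5. These two bonds lie on either side of the neighbouring atoms N9 and N5, which leave the ring as a pair. That pair is the product `[N:9]#[N:5]`, a neutral diatomic molecule with a triple bond drawn between N5 and N9. The remaining atoms make up the second product, `C[C:1]#[N+:7][N-:2]c1cc(F)cc(F)c1`, an open chain running from C1 through N7 to N2. No bond on the product side joins a new pair of atoms: the new feature of the drawing is the triple bond in each product. In the chain, the methyl group stands at the carbon end and the difluorophenyl group at the nitrogen end. C1-N7 is drawn as a triple bond, N7 bears a formal positive charge and N2 bears a formal negative charge. The two reaction energies told here are taken between the separate, relaxed molecules of the two sides, as the product side's energy less the reactant side's; the class is one in which one molecule becomes two; the geometries, the harmonic frequencies and the energies all come from one level, B3LYP-D3(BJ)/def2-SVP in the gas phase. In electronic energy the reaction energy is 19.5 kcal/mol, with zero-point energy 14.5 kcal/mol: this step's correction comes to -5.0 kcal/mol. The correction is a change in zero-point energy, the energy that every vibration keeps even at absolute zero: one molecule ends as two, so some vibrations have turned into free motion, and the product side holds less zero-point energy. Taking every class together, over 8,144 computed steps in which one molecule becomes two, none larger than 24 non-hydrogen atoms, the corrections centre on a median of -3.8 kcal/mol, with four in five between -5.0 kcal/mol and -2.4 kcal/mol; for any such step of a class not counted here: take 3.8 kcal/mol off its electronic reaction energy; margin 1.4 kcal/mol. In this class by itself 274 steps are counted: a median correction of -5.2 kcal/mol, with four in five from -5.4 kcal/mol to -4.8 kcal/mol; this step lies inside that range. For a further step of the class: take 5.2 kcal/mol off its electronic reaction energy to obtain the one with zero-point energy; margin 0.4 kcal/mol (how far that range reaches from its median); neither margin says how accurate a reaction energy is at this level: each measures the spread of the correction. This step by the coarser rule: 15.7 kcal/mol, against 14.5 kcal/mol from the calculation, a gap of 1.2 kcal/mol, inside that rule's margin of 1.4 kcal/mol. By the class's rule the estimate is 19.5 kcal/mol less 5.2 kcal/mol, or 14.3 kcal/mol: a gap of 0.2 kcal/mol to the computed 14.5 kcal/mol, inside that rule's margin of 0.4 kcal/mol; the nearer estimate is the class's.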